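A: Start with the reactant as drawn, `C[C:3](=[CH2:1])[O:8][CH2:4]/[CH:5]=[CH:6]/c1cccc(F)c1`. C3 carries a methyl group and O8, and it is double-bonded to the methylene end C1. O8 links on to the methylene carbon C4, C4 links to C5, and C5-C6 is a trans double bond. The meta-fluorophenyl ring stands on C6, at the other end of the chain.

B: So the two ends of that chain are C1 and C6, each an alkene carbon. What does the drawing say happens to them?

A: They join. The step as drawn is `C[C:3](=[CH2:1])[O:8][CH2:4]/[CH:5]=[CH:6]/c1cccc(F)c1>>C[C:3]([CH2:1][C@H:6](c1cccc(F)c1)[CH:5]=[CH2:4])=[O:8]`. C1-C6 forms and O8-C4 breaks. C3-O8 rises to a double bond, and so does C4-C5. C1-C3 drops to a single bond, and so does C5-C6. The product carries a methyl ketone at one end and a vinyl group on C6.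

B: Is there only one way to do that?

A: Both paths make and break the same bonds, and they go by name. The reacting atoms C1, C3, O8, C4, C5 and C6 form a ring of six atoms, either as a chair or as a boat.

B: And where does each one end?

A: The chair path ends at `[CH2:4]=[CH:5][C@H:6]([CH2:1][C:3](C)=[O:8])c1cccc(F)c1` and the boat path at `[CH2:4]=[CH:5][C@@H:6]([CH2:1][C:3](C)=[O:8])c1cccc(F)c1`. The two drawings are mirror images, but the configuration drawn at C6 is arbitrary: the reactant is achiral, so each path gives both enantiomers.

B: What would one expect from the structures alone, with no energies in hand?

A: The forecaster reasoned that the chair would keep the two three-atom fragments staggered. The boat should eclipse the C3-O8 and C5-C6 fragments. The boat should also bring its flagpole positions into contact, and the forecaster pictured the aryl group or the methyl on one of them. The forecaster expected that the chair path would have the lower barrier. It thought that the aryl group would enlarge the gap, and it guessed a figure for that gap. Energies are given in electronic energy at ωB97M-V/def2-TZVP//B3LYP-D3(BJ)/def2-SVP in the gas phase and a barrier is counted from the reactant at its lowest located minimum, unless something else is named. On the order of the two barriers, the blind forecast that the chair path would have the lower barrier holds: the barrier in electronic energy above the reactant at its lowest located minimum at ωB97M-V/def2-TZVP//B3LYP-D3(BJ)/def2-SVP in the gas phase on the boat path, 35.7 kcal/mol, is higher than that on the chair path, 32.7 kcal/mol. The blind forecast of 4.5 kcal/mol for the gap by which the chair path would lie below the other, both barriers taken in electronic energy above the reactant at its lowest located minimum at ωB97M-V/def2-TZVP//B3LYP-D3(BJ)/def2-SVP in the gas phase, came out 1.5 kcal/mol too large, which counts as a hit.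

B: Now the transition states themselves. What do they look like?

A: The bond orders are of Wiberg's kind, in the IAO basis and the charges are IAO charges, at B3LYP-D3(BJ)/def2-SVP. In the calculation, the transition state is central in both paths. The two bonds to watch are C1-C6 and O8-C4. At the boat transition state, O8-C4 is further along than C1-C6.

B: And the chair?

A: At the chair transition state, C1-C6 is less advanced than O8-C4.

B: Both paths start from the same reactant. Where does the comparison of the two saddle points end up?

A: The chair path is favoured over the boat path, of the paths computed. In numbers, the barrier in electronic energy above the reactant at its lowest located minimum at ωB97M-V/def2-TZVP//B3LYP-D3(BJ)/def2-SVP in the gas phase of the chair path lies 3.0 kcal/mol below that of the boat path.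

B: What sets the two transition states apart in bond progress and charge?

A: The two paths are about the same in the share of its change in bond order that C1-C6 has made, the share of its change in bond order that O8-C4 has made, the charge on C1, the charge on O8, the charge on C4 and the charge on C6, all at the transition state.

B: And the two products?

A: The reaction energy in electronic energy between the reactant and the product, each at its lowest located minimum at ωB97M-V/def2-TZVP//B3LYP-D3(BJ)/def2-SVP in the gas phase on the boat path, -17.2 kcal/mol, and that on the chair path, -17.2 kcal/mol, are about the same.

B: One last comparison: the barriers from the geometry calculation.

A: The barrier in electronic energy above the reactant at its lowest located minimum at B3LYP-D3(BJ)/def2-SVP in the gas phase on the chair path, 27.5 kcal/mol, is lower than that on the boat path, 29.5 kcal/mol.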